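Notes for later, azide step. Start at the reactant end of the path, where the azide and the alkene are still two separate molecules. The reaction as drawn is `C[N:2]=[N+:8]=[N-:9].CC(C)(C)O/[CH:3]=[CH:5]/C>>CC(C)(C)O[C@@H:3]1[N:9]=[N:8][N:2](C)[C@H:5]1C`.

Left molecule: N2 carries the methyl group and is bonded to N8, and N8 is bonded to N9. N8 is the central nitrogen with the formal plus charge, and N9 is the terminal nitrogen with the formal minus charge. Right molecule: C3 and C5 share the double bond, and each of them has one hydrogen. C3 carries the oxygen of the tert-butoxy group and C5 carries a methyl group, and these two groups are drawn trans across the double bond.

Now the right-hand side of the drawing. Two bonds form: N2-C5 and N9-C3. The methyl-bearing nitrogen is joined to the methyl-bearing carbon, and the terminal nitrogen to the oxygen-bearing carbon. The drawn product has a five-membered ring of three nitrogens and two carbons, and the formal charges are gone. C5-C3 drops to a single bond, and N2-N8 drops to a single bond too. N8-N9 is drawn double on both sides of the arrow.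

The step drawn here, read from left to right, is a 1,3-dipolar cycloaddition of an azide to an alkene.

Conventions for everything below. The setting, unless another is named: electronic energy, B3LYP-D3(BJ)/def2-SVP, the gas phase, with a barrier measured from the complex of the two partners. The bond orders are of Wiberg's kind, in the IAO basis.

Now along the path. The atoms to watch are N2, C5, N9 and C3: at 27% of the stretch of the path in which the bonds change, the electronic energy at B3LYP-D3(BJ)/def2-SVP in the gas phase is 20.0 kcal/mol above the complex of the two partners, with N2-C5 at 2.27 Å (bond order 0.19), N9-C3 at 2.35 Å (0.19).

Where does the transition state lie? The transition state lies at 40% of the stretch of the path in which the bonds change.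

How high does it stand? The calculation has a 21.9 kcal/mol barrier in electronic energy above the complex of the two partners at B3LYP-D3(BJ)/def2-SVP in the gas phase. Beside it stands a 26.6 kcal/mol barrier in electronic energy above the complex of the two partners at ωB97M-V/def2-TZVP//B3LYP-D3(BJ)/def2-SVP in the gas phase.

How far have the two forming bonds got at that saddle point? The two forming bonds have made 34% of their change in bond order at the transition state, on average: by that measure (under 40% early, over 60% late) it is early; where it lies on the way, in per cent of the stretch, is another measure.

The path has a single stage.

Past the saddle point, back to the same four atoms, N2, C5, N9 and C3: at 96% of the stretch of the path in which the bonds change, the electronic energy at B3LYP-D3(BJ)/def2-SVP in the gas phase is 14.1 kcal/mol below the complex of the two partners, with N2-C5 at 1.55 Å (bond order 0.92), N9-C3 at 1.64 Å (0.87).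

The path goes on beyond the point at 96% of that stretch: the energy there is still 9.8 kcal/mol above the minimum at the product end of the path. The calculation gives a reaction energy that comes to -23.9 kcal/mol in electronic energy between the minima at the two ends of the path at B3LYP-D3(BJ)/def2-SVP in the gas phase.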